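`C[N+:8]([B-:7](F)(F)[CH2:3][C:2](c1ccoc1)=[CH2:1])=[CH2:9]`

Look at C1-C9 and C3-B7, the bonds that have to be made and broken in this reaction: `C[N+:8]([B-:7](F)(F)[CH2:3][C:2](c1ccoc1)=[CH2:1])=[CH2:9]>>C[N:8]([B:7](F)F)[CH2:9][CH2:1][C:2](c1ccoc1)=[CH2:3]`. The step drawn here, read from left to right, is a transfer of the allyl group from boron to the imine carbon within the adduct of an allylborane with an imine, over a ring of six, giving an aminoborane. What do you have on the left? Boron B7 bears a formal negative charge, two fluorines and the methylene carbon C3, and it is bonded to N8. Nitrogen N8 bears a formal positive charge and a methyl group, and it is double-bonded to the methylene carbon C9. C3 is joined to C2, which is double-bonded to the methylene end C1. C2 also carries a furan ring, through a ring carbon that is not bonded to the ring oxygen. What changes? C1-C9 forms and C3-B7 breaks. C2-C3 rises to a double bond, while C1-C2 and N8-C9 each drop to a single bond. And on the right? N8 is now neutral, with single bonds to the methyl group, B7 and C9. B7 is neutral too, with three neighbours: N8 and the two fluorines. C3 is the new methylene end. At the saddle point, C1, C2, C3, B7, N8 and C9 form a boat ring. The level is B3LYP-D3(BJ)/def2-SVP throughout, and the kind of energy is electronic; the geometries are those optimised in the gas phase, and a solvent model enters by single-point energies on them; as its zero a barrier has the reactant at its lowest located minimum. This step has a barrier of 11.7 kcal/mol in the gas phase and one of 12.8 kcal/mol in a conductor-like polarizable continuum model of toluene: a change of +1.1 kcal/mol. In the class as counted, 81 steps, this change of medium moves the barrier by +1.2 kcal/mol in the median; +0.5 kcal/mol to +1.8 kcal/mol covers eight of ten steps; this step is one of the counted; it lies within that span. When a further step of the class is taken up, the estimate of the barrier in the conductor-like model of toluene is the value in the gas phase plus 1.2 kcal/mol; the margin on that is 0.7 kcal/mol, the span's greatest distance from the median; no error of a continuum model is in that margin, only the spread of the shift; the margin of this class is larger than half of its median shift (0.7 kcal/mol against 1.2 kcal/mol): in eight of ten counted steps the barrier shifts the same way, by +0.5 kcal/mol at one end and +1.8 kcal/mol at the other. This step's barrier by the rule is 11.7 kcal/mol plus 1.2 kcal/mol, which is 12.9 kcal/mol; the calculation in the conductor-like model of toluene gives 12.8 kcal/mol; the two lie 0.1 kcal/mol apart, inside the margin; had nothing been added, 1.1 kcal/mol would lie between the two.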